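Two bonds have to form and one has to break in `Fc1ccc(C[C:6]#[CH:8])cc1.Cl[B:3](Cl)[Cl:1]>>Fc1ccc(C/[C:6](=[CH:8]/[Cl:1])[B:3](Cl)Cl)cc1`: C6-B3 forms, C8-Cl1 forms and B3-Cl1 breaks. Check that against the drawing before believing it. On the left, B3 carries three chlorine atoms, and Cl1 is one of them; on the right, B3 carries two, and Cl1 sits on C8. C6 is the inner alkyne carbon, joined to the methylene group that leads to the fluorinated ring. C8 is the terminal alkyne carbon and keeps its hydrogen. C6-C8 drops to a double bond. The methylene group, the ring and its fluorine are drawn alike on both sides, and the two chlorine atoms that stay on B3 carry no label. Read the sides with care: boron goes to C6 and chlorine to C8, so the drawn product has B3 and Cl1 on neighbouring carbons. Count again: one boron, one chlorine, two alkyne carbons.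

As drawn, from left to right, this step is a haloboration of an alkyne, boron and the halogen adding to one side over four centres.

The drawing gives the atoms; heights and timing come from the calculation. Two conventions for what comes. By bond order is meant the Wiberg bond order in the IAO basis. Here the level is B3LYP-D3(BJ)/def2-SVP in the gas phase, energies are told in electronic energy and a barrier is measured from the complex of the two partners, save where something else is named.

Take the bonds at B3: how long are C6-B3 and B3-Cl1 at a point on the climb, and is C8-Cl1 there at all? Once 25% of the stretch of the path in which the bonds change lies behind, the electronic energy at B3LYP-D3(BJ)/def2-SVP in the gas phase has come to 20.0 kcal/mol above the complex of the two partners; C6-B3 measures 1.84 Å (bond order 0.49), C8-Cl1 measures 2.59 Å (0.08), B3-Cl1 measures 1.87 Å (0.91).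

Keep an eye on C8-Cl1 and B3-Cl1. Where, then, does the transition state lie? 34% of the stretch of the path in which the bonds change lies before the transition state. And how high does it stand? The calculation finds a barrier of 21.3 kcal/mol above the complex of the two partners, in electronic energy at B3LYP-D3(BJ)/def2-SVP in the gas phase. Beside it stands a barrier of 23.9 kcal/mol above the complex of the two partners, in electronic energy at ωB97M-V/def2-TZVP//B3LYP-D3(BJ)/def2-SVP in the gas phase. Is it early or late, judged by the bonds alone? At the transition state the three forming and breaking bonds stand, on average, at 41% of their change in bond order; under 40% counts as early and over 60% as late, so it is central; the per cent of the stretch measures something else, the place on the way.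

Do C6-B3, C8-Cl1 and B3-Cl1 change together or one after the other? Along the path C8-Cl1 lags behind C6-B3, and along the path B3-Cl1 lags behind C6-B3. Do C8-Cl1 and B3-Cl1 keep pace with each other? Along the path C8-Cl1 and B3-Cl1 change together. Along the path the bonds change in one stage. Can each bond be dated on the stretch? C6-B3 has made half of its change by 26% of the stretch of the path in which the bonds change, C8-Cl1 has made half of its change by 45% of that stretch and B3-Cl1 has made half of its change by 49% of that stretch.

Now Cl1 itself: has it arrived on C8, and what is left of B3-Cl1? Once 75% of the stretch of the path in which the bonds change lies behind, the electronic energy at B3LYP-D3(BJ)/def2-SVP in the gas phase has come to 1.0 kcal/mol below the complex of the two partners; C6-B3 measures 1.56 Å (bond order 0.93), C8-Cl1 measures 1.81 Å (0.97), B3-Cl1 measures 2.48 Å (0.20).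

The path goes on beyond the point at 75% of that stretch: the energy there is still 12.1 kcal/mol above the minimum at the product end of the path. The calculation gives a reaction energy that comes to -13.1 kcal/mol between the minima at the two ends of the path, in electronic energy at B3LYP-D3(BJ)/def2-SVP in the gas phase.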